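As you read the reaction as drawn, look at the groups on the reacting atoms: `Fc1cc(F)cc([C@H:9]2[CH:7]=[CH:8][O:1]2)c1>>Fc1cc(F)cc(/[CH:9]=[CH:7]/[CH:8]=[O:1])c1`. As drawn, from left to right, this step is a four-electron ring opening of a 2H-oxete. What sits on those atoms? C9 carries one hydrogen and a benzene ring with two fluorine atoms, both meta to C9, and it is drawn as a single stereocentre. C7 and C8 carry one hydrogen each, and O1 carries nothing beyond its two bonds to carbon. What is the molecule on the left? It is a four-membered ring of one oxygen and three carbons, with one carbon-carbon double bond in the ring. And on the right? You have an open-chain unsaturated aldehyde, with the fluorinated benzene ring at one end of the alkene and the aldehyde carbon at the other, drawn with E geometry. Now take the bonds. O1-C9 breaks. C8-C7 drops to a single bond. C7-C9 rises to a double bond, and O1-C8 rises to a double bond, the carbonyl of the aldehyde. Does any pair of atoms become bonded that was unbonded in the reactant? No. The geometries come from B3LYP-D3(BJ)/def2-SVP and stay the same at both levels; by reaction energy is meant the difference between the reactant and the product, each at its lowest located minimum; all energies are electronic energies in the gas phase. The reaction energy of this step is -33.3 kcal/mol at B3LYP-D3(BJ)/def2-SVP, -27.8 kcal/mol at ωB97M-V/def2-TZVP: the reaction energy shifts by +5.5 kcal/mol. In this class, with 319 steps counted, the shift has its median at +4.3 kcal/mol; +2.6 kcal/mol to +5.8 kcal/mol holds eight of ten; this step is among those counted and lies inside that span. As to a further step of the class, the class's rule gives its reaction energy at ωB97M-V/def2-TZVP as the one at B3LYP-D3(BJ)/def2-SVP plus 4.3 kcal/mol, usually to within 1.7 kcal/mol, that span's farthest reach from its median; the margin tells how well the one level can stand in for the other in this class, not how accurate either is. Worked on this step, -33.3 kcal/mol plus 4.3 kcal/mol makes -29.0 kcal/mol, where ωB97M-V/def2-TZVP gives -27.8 kcal/mol, a gap of 1.2 kcal/mol, inside the margin.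

How often such an estimate holds was counted on some computed cases of the class; for further cases it may hold less often.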